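Question: for the ring opening `N[c:4]1[o:6][n:7][c:9]([CH3:8])[cH:3]1>>N[C:4](=[O:6])[CH:3]=[C:9]=[N:7][CH3:8]`, which bonds change, how does the saddle point look, and how high is the barrier?

The reactant `[CH3:8][c:9]1[cH:3][c:4](N)[o:6][n:7]1` is a five-membered ring in which O6 and N7 are direct neighbours. C4 carries an amino group and is bonded to O6. C9 carries the methyl carbon C8 and is bonded to N7. C3, with one hydrogen, sits between C4 and C9. In the product `[CH3:8][N:7]=[C:9]=[CH:3][C:4](N)=[O:6]` the ring is open. N7-O6 breaks, C8-C9 breaks and C8-N7 forms, so the methyl group changes its place from C9 to the neighbouring N7. O6 stays on C4 as the oxygen of an amide, and C3, C9 and N7 make up a cumulated chain.

The forecaster reasoned that the nitrogen-oxygen bond is weak and polar and should stretch readily once the ring opens. It reasoned that the amino group on C4 would help this cleavage by pushing electron density toward the growing carbonyl group. The forecaster pictured N7 as nitrene-like, which it thought would pull the methyl group across. It expected the methyl group to be a poor migrating group, so that C8-C9 would be the less changed of the two breaking bonds. The forecaster concluded that breaking a carbon-carbon bond in a tight three-centre bridge should make the barrier high.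

The saddle point and the energies at ωB97X-D3/def2-TZVP are those of the data set of Grambow, Pattanaik and Green: electronic energies with zero-point energy in the gas phase, each side as the set optimised it. The set checked that the motion of the imaginary mode fits the bonds that change and reports no path followed down from the saddle point. Bond orders (Wiberg, IAO basis) and IAO charges are ours, at B3LYP-D3(BJ)/def2-SVP on the set's geometries, as is any energy named at that level.

For the geometry, the calculation gives C8-N7 at 1.94 Å and C8-C9 at 1.59 Å and N7-O6 at 2.63 Å at the transition state. For reference, it gives C8-C9 measuring 1.49 Å in the reactant and N7-O6 measuring 1.40 Å. On the ring bond: the blind forecast of 2.12 Å for N7-O6 at the transition state is 0.51 Å shorter than the calculated value. On the bond to the methyl group: the forecast of 2.02 Å for C8-C9 is 0.43 Å longer than the calculated value.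

How far has each bond come? In bond order, N7-O6 has made 88% of its change in bond order, while C8-C9 has made 28% of its change in bond order. On these two breaking bonds: the blind forecast that N7-O6 would be further along than C8-C9 at the transition state holds: at the transition state, C8-C9 is less advanced than N7-O6. For the new bond, C8-N7 has made 31% of its change in bond order at the transition state. Where has the charge gone? The calculation gives O6 with a charge of -0.19 e in the reactant and O6 with a charge of -0.51 e at the transition state. On the saddle point as a whole: on average the three forming and breaking bonds stand at 49% of their change in bond order, and the saddle point is central.

How high is the climb? The calculation gives a 48.4 kcal/mol barrier above the reactant. On this height: the blind forecast of 62.0 kcal/mol for the barrier lies 13.6 kcal/mol over the calculated value. Comparing the two sides, the calculation gives a reaction energy of -8.2 kcal/mol. For the way back it gives a reverse barrier of 56.6 kcal/mol above the product.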